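`C/[N+:8]([CH2-:1])=[CH:9]\C#N.C1CC1[CH:4]=[CH2:3]`

The bonds to be made are C9-C4 and C1-C3, in the step drawn as `C/[N+:8]([CH2-:1])=[CH:9]\C#N.C1CC1[CH:4]=[CH2:3]>>C[N:8]1[CH2:1][CH2:3][C@H:4](C2CC2)[C@H:9]1C#N`. As drawn, from left to right, this step is a 1,3-dipolar cycloaddition of an azomethine ylide to an alkene. The left side holds two molecules. The azomethine ylide `[CH2-:1]/[N+:8](C)=[CH:9]/C#N` is built on a chain of three atoms, C1, N8 and C9. C1 is a methylene end and bears the formal negative charge. N8 bears the formal positive charge and a methyl group, and it is joined to C9 by the drawn double bond. C9 carries a cyano group and one hydrogen. The alkene `[CH2:3]=[CH:4]C1CC1` has a methylene end, C3, and a second carbon, C4, which carries a cyclopropyl group. The right side holds one molecule, `C[N:8]1[CH2:1][CH2:3][C@H:4](C2CC2)[C@H:9]1C#N`, a saturated five-membered ring with one nitrogen. The new bond C9-C4 joins the carbon with the cyano group to the carbon with the cyclopropyl group, and these two groups stand on neighbouring ring carbons. The new bond C1-C3 joins the two methylene ends. C4-C3 and N8-C9 each drop to a single bond. As drawn, no bond breaks outright, and the product carries no formal charges. C4 and C9 are stereocentres in the product, each drawn with a defined configuration.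

Geometries, harmonic frequencies and energies are all computed at B3LYP-D3(BJ)/def2-SVP in the gas phase; each reaction energy is the difference between the separate, relaxed molecules of the two sides: what the product side has, less what the reactant side has; the class is one in which two molecules become one. In electronic energy the reaction energy is -57.2 kcal/mol, with zero-point energy -52.1 kcal/mol: this step's correction comes to +5.1 kcal/mol. Every vibration keeps some energy even at absolute zero, its zero-point energy; two molecules end as one, so free motion has turned into further vibrations, and the product side holds more zero-point energy. Leaving the class aside and counting all 22,029 computed steps in which two molecules become one, none larger than 28 non-hydrogen atoms, the corrections have their median at +4.5 kcal/mol; +3.4 kcal/mol to +5.6 kcal/mol holds four in five; so a step of no known class is estimated by its electronic reaction energy plus 4.5 kcal/mol, with 1.1 kcal/mol as the margin. That count is mostly of cycloadditions, though, and a whole class of any kind can lie outside its margin. Narrowed to this class (449 counted steps) the median correction is +5.2 kcal/mol and four in five fall between +4.6 kcal/mol and +6.3 kcal/mol; the step told here stands inside that range. The class's rule gives a further step's reaction energy with zero-point energy as its electronic reaction energy plus 5.2 kcal/mol, give or take 1.1 kcal/mol, that range's farthest reach from its median; the margins told here describe the correction's spread, not the reaction energy's accuracy. Here the rule by the count of molecules yields -52.7 kcal/mol and the calculation -52.1 kcal/mol: a gap of 0.6 kcal/mol, inside that rule's margin of 1.1 kcal/mol. The class's rule yields -57.2 kcal/mol plus 5.2 kcal/mol, that is -52.0 kcal/mol, and leaves 0.1 kcal/mol to the computed -52.1 kcal/mol: inside the class's margin of 1.1 kcal/mol; here the class's rule comes nearer. For steps of this kind the more reliable ωB97M-V/def2-TZVP puts the electronic reaction energy about 7 kcal/mol lower than B3LYP-D3(BJ)/def2-SVP does, which would make it about -64 kcal/mol for this step.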